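`O=C[C@H:4]1[CH2:2][CH:7]=[N:3]1`

The reactant is a four-membered ring of three carbons and one nitrogen. C4 carries the formyl group and one hydrogen, and it is bonded to N3 and to C2. C2 is a methylene group lying between C4 and C7. C7 carries one hydrogen and is joined to N3 by the one double bond of the ring. The formyl group stands on a reacting atom, next to N3 and at one end of C2-C4, and the methylene group and the carbon-nitrogen double bond make up the rest of the ring. With labels on the reacting atoms, the step is drawn as `O=C[C@H:4]1[CH2:2][CH:7]=[N:3]1>>O=C/[CH:4]=[N:3]\[CH:7]=[CH2:2]`. The step drawn here, read from left to right, is a four-electron ring opening of a 1-azetine.

The discussion keeps to this one path, from the ring to the open chain. Across the arrow, C2-C4 breaks and the ring is lost. C2-C7 rises to a double bond, N3-C4 rises to a double bond, and C7-N3 drops to a single bond. One bond breaks, no new bond forms, and the other three bonds change their order. The formyl group stays on C4 on both sides of the arrow, so in the open chain it stands on the carbon doubly bonded to N3. What the drawing leaves open is how these changes are placed along the path, and how high the path climbs.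

What follows is electronic energy at B3LYP-D3(BJ)/def2-SVP in the gas phase wherever nothing else is named, with each barrier counted from the minimum at the reactant end of the path. The bond orders are of Wiberg's kind, in the IAO basis.

Where does the transition state lie? The transition state comes at 44% of the stretch of the path in which the bonds change. Judged by how far the bond changes have come, the transition state is central. The atoms to look at there are C2 and C4. 44% into the stretch of the path in which the bonds change, the electronic energy at B3LYP-D3(BJ)/def2-SVP in the gas phase stands at 25.3 kcal/mol above the minimum at the reactant end of the path; C2-C4 is 2.10 Å long (bond order 0.54).

How high is the barrier? The calculation gives a barrier in electronic energy above the minimum at the reactant end of the path at B3LYP-D3(BJ)/def2-SVP in the gas phase that comes to 25.3 kcal/mol, and beside it stands a barrier in electronic energy above the minimum at the reactant end of the path at ωB97M-V/def2-TZVP//B3LYP-D3(BJ)/def2-SVP in the gas phase that comes to 29.1 kcal/mol.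

In how many stages do the bonds change? Along the path the bonds change in one stage. And where along the stretch does the breaking bond C2-C4 pass the midpoint of its change? C2-C4 reaches half of its change at 46% of the stretch of the path in which the bonds change.

Next come C2 and C4 once more. 98% into the stretch of the path in which the bonds change, the electronic energy at B3LYP-D3(BJ)/def2-SVP in the gas phase stands at 2.8 kcal/mol above the minimum at the reactant end of the path; C2-C4 is 2.59 Å long (bond order 0.12). At 98% of that stretch the path is not yet at its end: the energy there lies 9.7 kcal/mol above the minimum at the product end of the path. Computed for the whole step is a -6.9 kcal/mol reaction energy in electronic energy between the minima at the two ends of the path at B3LYP-D3(BJ)/def2-SVP in the gas phase.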